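`C[C:5](/[N:4]=[CH:1]/N)=[CH2:9]`

Four atoms carry every change in this step: C1, N4, C5 and C9, and at the saddle point these reacting atoms form a ring of four. The open chain is `C[C:5](/[N:4]=[CH:1]/N)=[CH2:9]`. In it C9 is a methylene end doubly bonded to C5, C5 bears a methyl group and is singly bonded to N4, and N4 is doubly bonded to C1, which carries the amino group. The product is `C[C:5]1=[N:4][CH:1](N)[CH2:9]1`. Reading one drawing against the other, C1-C9 forms, C5-C9 drops to a single bond, C5-N4 rises to a double bond, and C1-N4 drops to a single bond. One bond is made and none is broken outright.

What has to be known about such a closure? How high is the barrier, and how far does that number depend on the level named beside it? The saddle point and the minima on both sides of it were optimised at B3LYP-D3(BJ)/def2-SVP; every other level is a single point on those structures.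

Before any energy can be read, its convention must be fixed: what follows is electronic energy at B3LYP-D3(BJ)/def2-SVP in the gas phase wherever nothing else is named, with each barrier counted from the minimum at the reactant end of the path.

What does the dispersion term contribute to the climb? Here, at B3LYP-D3(BJ)/def2-SVP, in electronic energy, the D3(BJ) dispersion term moves the barrier, counted from the minimum at the reactant end of the path, by 0.0 kcal/mol, which counts as about the same.

And what does a change of level on the same structures do? According to the single points, going from B3LYP-D3(BJ)/def2-SVP to ωB97M-V/def2-TZVP//B3LYP-D3(BJ)/def2-SVP, in electronic energy in the gas phase, lowers the barrier, counted from the minimum at the reactant end of the path, by 1.7 kcal/mol.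

Which barriers stand behind these shifts? The optimisation level itself yields a barrier in electronic energy above the minimum at the reactant end of the path at B3LYP-D3(BJ)/def2-SVP in the gas phase that comes to 38.0 kcal/mol. With the dispersion term left out, the closure has a barrier in electronic energy above the minimum at the reactant end of the path at B3LYP/def2-SVP//B3LYP-D3(BJ)/def2-SVP in the gas phase that comes to 38.0 kcal/mol. The remaining single point assigns to the same closure a barrier in electronic energy above the minimum at the reactant end of the path at ωB97M-V/def2-TZVP//B3LYP-D3(BJ)/def2-SVP in the gas phase that comes to 36.2 kcal/mol.

One question is left: where does the product minimum lie relative to the open chain? In the same order of levels, the calculation finds a reaction energy in electronic energy between the minima at the two ends of the path at B3LYP-D3(BJ)/def2-SVP in the gas phase that comes to 19.1 kcal/mol. Next comes a reaction energy in electronic energy between the minima at the two ends of the path at B3LYP/def2-SVP//B3LYP-D3(BJ)/def2-SVP in the gas phase that comes to 19.0 kcal/mol. The list closes with a reaction energy in electronic energy between the minima at the two ends of the path at ωB97M-V/def2-TZVP//B3LYP-D3(BJ)/def2-SVP in the gas phase that comes to 13.7 kcal/mol.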